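We begin with what the forecaster could see: two structures, the bonds that change, the level, the medium, and what was asked. It saw no computed number at all, neither an energy nor a distance. So let us put on the board exactly what it had. Here is the step as drawn, from left to right: `C[C:2](C)=[O+:7][CH2:5][C@@H:9](C(F)(F)F)[CH:3]=[CH2:4]>>C[C:2](C)([CH2:4]/[CH:3]=[CH:9]\C(F)(F)F)[O+:7]=[CH2:5]`

As drawn, from left to right, this step is a gas-phase 2-oxonia-Cope rearrangement of an isolated homoallyl oxocarbenium ion.

Let us walk along the left-hand structure. C2 carries two methyl groups and is double bonded to O7, which bears the formal positive charge. O7 is joined to C5, a methylene carbon, and C5 is joined to C9. C9 carries the trifluoromethyl group and is also bonded to C3, and C3 is double bonded to the terminal carbon C4. So the chain runs C2, O7, C5, C9, C3, C4, and its two ends are the atoms that meet.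

On the right-hand side, C2-C4 forms and C5-C9 breaks. C2 is now a saturated carbon with four single bonds, to its two methyl groups, to O7 and to C4. C2-O7 drops to a single bond and O7-C5 rises to a double bond, so the formal positive charge now sits on an oxygen joined doubly to a bare methylene. C9-C3 rises to a double bond and C3-C4 drops to a single bond, so the trifluoromethyl group ends up on an alkene carbon.

Now we follow the forecaster's reasoning. The forecaster reasoned that a positive charge on C2 would be well stabilised by the two methyl groups. It reasoned that the bare methylene C5 would be much poorer at carrying that charge. It thought the move of the alkene to an internal position would gain a little, and it judged that the trifluoromethyl group on C9 would give little compensation. The step should therefore be clearly uphill in enthalpy, the forecaster concluded. An uphill step should have a transition state that resembles the product, and that would make this one late. The forming bond C2-C4 should already be fairly short, and the breaking bond C5-C9 should be well stretched but not fully gone. The forecaster also reasoned that the trifluoromethyl group would suppress any fragmentation, since that would place cationic charge next to it. The step should stay tightly concerted, with the two partial bonds of comparable length. It judged that the tight character and the uphill reaction would both push the barrier up.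

Now the calculation, and first a convention for the energies. Barriers are counted from the reactant at its lowest located minimum; unless something else is named they are given in enthalpy, in the gas phase, at ωB97M-V/def2-TZVP//B3LYP-D3(BJ)/def2-SVP. For the whole step we write down a reaction energy in enthalpy between the separate, relaxed molecules of the two sides at ωB97M-V/def2-TZVP//B3LYP-D3(BJ)/def2-SVP in the gas phase that comes to 17.8 kcal/mol. For the climb to the saddle point the calculation gives a 20.4 kcal/mol barrier in enthalpy above the reactant at its lowest located minimum at ωB97M-V/def2-TZVP//B3LYP-D3(BJ)/def2-SVP in the gas phase. The blind forecast of 22.0 kcal/mol for the barrier in enthalpy above the reactant at its lowest located minimum at ωB97M-V/def2-TZVP//B3LYP-D3(BJ)/def2-SVP in the gas phase came out 1.6 kcal/mol too high, which counts as a hit.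

Now we look at the saddle point itself, starting with the bond that forms. The optimised structure has C2-C4 at 1.63 Å at the transition state, and beside it we write C2-C4 at 1.56 Å at the product end of the path. The blind forecast of 2.05 Å for C2-C4 at the transition state came out 0.42 Å too long. Then we take the bond that breaks, where the calculation has C5-C9 at 1.54 Å at the reactant end of the path and C5-C9 at 2.00 Å at the transition state. The forecast of 2.25 Å for C5-C9 came out 0.25 Å too long. The two partial bonds differ more in length than the forecaster expected when it called them comparable.

Next we ask how far each bond has come along the path. Here by bond order is meant the Wiberg bond order in the IAO basis, by charge the IAO charge, at B3LYP-D3(BJ)/def2-SVP. The saddle point carries C2-C4 with a bond order of 0.85 at the transition state and C5-C9 with a bond order of 0.46. Around O7 we have O7-C5 with a bond order of 1.27 and C2-O7 with a bond order of 0.90. Around C3 we have C9-C3 with a bond order of 1.45 and C3-C4 with a bond order of 1.14. The charges go on the board in pairs. For C2 we note a charge of 0.45 e on C2 at the reactant end of the path and a charge of 0.26 e on C2 at the transition state. For C5 we note a charge of -0.05 e on C5 at the reactant end of the path and a charge of 0.05 e on C5 at the transition state.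

Finally we put the two main bonds on a common scale. C2-C4 has made 90% of its change in bond order, and C5-C9 has made 60% of its change in bond order. At the transition state, C2-C4 is further along than C5-C9. On average the two forming and breaking bonds stand at 75% of their change in bond order at the transition state. The blind forecast that the transition state would be late holds: the transition state is late.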